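Let us begin with what the forecaster could see: the structures, the bonds that change, the level and the medium, and no number of the calculation. Here is the drawing: `[CH2:8]=[CH:2][CH2:9][O:5][C:3]1CCN([C@H]2[C@H](O)[C@@H]([C@H](O2)CO)O)C(N[CH:7]=1)=O>>[C@@H]1(CO)[C@H]([C@H]([C@H](N2C(N[C@H:7]([C:3](=[O:5])CC2)[CH2:8][CH:2]=[CH2:9])=O)O1)O)O`. The step is a Claisen shift of an allyl enol ether.

The reactant is a seven-membered cyclic urea with a sugar ring on one nitrogen. The other ring nitrogen carries C7, and C7 is double-bonded to C3. C3 holds O5, and O5 is tied through C9 to the allyl chain of C9, C2 and C8. In the product C8-C7 is a new bond and C9-O5 is lost. C3-C7 drops to a single bond and O5-C3 rises to a double bond. C2-C9 turns into a double bond and C8-C2 falls to a single bond. We have two questions for the board: how high does the barrier lie, and how long are the forming and the breaking bond at the transition state?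

The forecaster reasoned from the parent allyl vinyl ether and expected a modest lowering of its barrier here. It thought that the ring substituent on C3 would stabilise the developing enolate-like fragment. The forecaster argued that the urea nitrogen on C7 would act as a donor, and mistakenly took this to make C7 more nucleophilic, though such donation goes to the far carbon, C3. It reasoned that the urea carbonyl would share the nitrogen lone pair and weaken that donation. The forecaster pictured a dissociative transition state with an allyl fragment. It expected C9-O5 to be clearly stretched there. It expected C8-C7 to stay long, and it thought the donor on C7 would make that bond a touch longer than in the parent.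

Now to the calculation. For the numbers, counting starts at the starting minimum, with gas-phase electronic energy. Both energies and geometries are those of OrbMol v2, a neural network potential.

First the height, and we arrive at a barrier that comes to 27.6 kcal/mol. The blind forecast of 27.0 kcal/mol for the barrier ended up 0.6 kcal/mol too low. For the step as a whole we note a reaction energy of -18.4 kcal/mol between the path's two minima. One starting conformer lies behind the barrier.

Then the geometry. GFN2-xTB yielded the bond orders, of Wiberg's kind. On the enol side the board shows a bond order of 1.40 for C3-C7 at the saddle and a bond order of 1.38 for O5-C3. On the allyl side it shows a bond order of 1.38 for C2-C9 and a bond order of 1.55 for C8-C2.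

Next comes the forming bond. Let us write down a C8-C7 distance of 1.54 Å in the path's last minimum. We set a bond order of 0.30 for C8-C7 in the transition structure beside a C8-C7 distance of 2.25 Å at the saddle. The forecast of 2.32 Å for C8-C7 came out 0.07 Å too long.

For the breaking bond we begin with C9-O5 at 1.43 Å at the path's reactant end. The next entries are a bond order of 0.43 for C9-O5 at the saddle and a C9-O5 distance of 1.92 Å at the saddle. The guess of 2.00 Å for C9-O5 proved 0.08 Å too long. The potential approximates ωB97M-V with def2-TZVPD. A shift fitted to DFT on similar steps lowered the energy of the saddle point by three tenths of a kcal/mol.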